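`O=[C:9]([N:5]=[N+:6]=[N-:7])[C:1]1(c2cc(F)cc(F)c2)CCC1`

Which of the bonds C1-N5, C1-C9 and N5-N6 are made, and which are broken, in `O=[C:9]([N:5]=[N+:6]=[N-:7])[C:1]1(c2cc(F)cc(F)c2)CCC1>>[N:7]#[N:6].O=[C:9]=[N:5][C:1]1(c2cc(F)cc(F)c2)CCC1`?

As drawn, from left to right, this step is a Curtius rearrangement.

One bond is new on the product side: C1-N5. Two are gone: C1-C9 and N5-N6.

What is the molecule on the left? It is a single acyl azide, `[N-:7]=[N+:6]=[N:5][C:9](=O)[C:1]1(c2cc(F)cc(F)c2)CCC1`. C9 is its carbonyl carbon, double-bonded to oxygen and single-bonded to C1 and N5. The azide chain runs from N5 through N6 to N7, with a formal positive charge on N6 and a formal negative charge on N7.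

What stands on the right? There are two molecules. One is dinitrogen, `[N:7]#[N:6]`, built from N6 and N7 and free of formal charges; N6-N7 is drawn double on the left and triple here. The other is an isocyanate, `O=[C:9]=[N:5][C:1]1(c2cc(F)cc(F)c2)CCC1`, in which C9 has only two neighbours, its oxygen and N5, and C9-N5 rises to a double bond.

What sits at C1? This carbon belongs to a cyclobutane ring and also bears a phenyl ring with fluorine at both meta positions. Its fourth neighbour on the left is C9, and on the right it is N5.

Which atom leaves which partner? C1 passes from C9 to N5. N5 has two neighbours on each side: C9 and N6 on the left, C9 and C1 on the right. N6 leaves N5 and departs with N7.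

Both levels are run on one set of geometries, from B3LYP-D3(BJ)/def2-SVP; the comparison is of electronic energies in the gas phase; a reaction energy is the difference between the separate, relaxed molecules of the two sides. For this step the calculation gives a reaction energy of -43.4 kcal/mol at B3LYP-D3(BJ)/def2-SVP and of -48.9 kcal/mol at B3LYP-D3(BJ)/def2-TZVP: a shift of -5.5 kcal/mol. Among the 224 steps counted for this class, shifts run from -5.4 kcal/mol to -4.5 kcal/mol in eight cases of ten, with a median of -4.8 kcal/mol; among those counted, this step lies under that span. Given a further step of the class, take 4.8 kcal/mol off the value at B3LYP-D3(BJ)/def2-SVP, and the result estimates that step's reaction energy at B3LYP-D3(BJ)/def2-TZVP; 0.6 kcal/mol is the margin (how far that span reaches from its median); such a margin covers the move from one level to the other and says nothing of the error left at the second. On this step: -43.4 kcal/mol less 4.8 kcal/mol gives -48.2 kcal/mol; the value computed at B3LYP-D3(BJ)/def2-TZVP is -48.9 kcal/mol; the two values lie 0.7 kcal/mol apart, outside the margin.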